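Start with what sits on the reacting atoms of `COC(=O)[C@H:9](C(C)C)[C:3](=O)[N:2]=[N+:7]=[N-:5]`. C9 carries four different groups: a hydrogen, an isopropyl group, a methyl ester and the carbonyl carbon C3. C3 has its carbonyl oxygen and, on its other side, N2. N2 is the inner nitrogen of the azide chain N2, N7, N5, with the formal plus charge on N7 in the middle and the formal minus charge on N5 at the end. The molecule has no ring, and its one stereocentre is C9. The methyl ester and the isopropyl group are each attached to C9, and no bond inside either of them changes across the reaction.

The whole change is drawn as one step: `COC(=O)[C@H:9](C(C)C)[C:3](=O)[N:2]=[N+:7]=[N-:5]>>COC(=O)[C@H:9](C(C)C)[N:2]=[C:3]=O.[N:7]#[N:5]`. C9 moves from carbon to nitrogen. C9-C3 breaks, C9-N2 forms, and in the same step N2-N7 breaks. C3-N2 rises to a double bond. N7-N5 rises to a triple bond.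

Two molecules come out of this step. N7 and N5 leave as dinitrogen, `[N:7]#[N:5]`. The other product is the isocyanate `COC(=O)[C@H:9](C(C)C)[N:2]=[C:3]=O`. Here N2 sits on C9, and C3 is the central carbon of the chain N2, C3 and oxygen, bonded to those two atoms alone. It keeps the oxygen it started with. The hydrogen, the isopropyl group and the methyl ester all stay on C9 in the product, so the one swap at that carbon is N2 in the place of C3. As drawn, the stereo mark at C9 has the same sense on both sides of the arrow, with N2 standing where C3 stood. Counting atoms, the reactant differs from the isocyanate by the two nitrogens N7 and N5.

34 reactions that we have computed ourselves make up a card of this reaction's class: each, as drawn, a Curtius rearrangement, each with a path that joins its two ends; all of them start from an acyl azide in which a secondary carbon shifts (Curtius). A barrier counts from the minimum at the reactant end of the path; all energies are electronic, at ωB97M-V/def2-TZVP//B3LYP-D3(BJ)/def2-SVP in the gas phase. The card's barriers have a median of 26.5 kcal/mol; eight of ten lie between 25.7 kcal/mol and 29.6 kcal/mol. How far such an estimate carries, the members show: left out in turn and given the median of the others, they are missed by 1.1 kcal/mol on the mean; for 79% of them the estimate lies within two kcal/mol. Made without this reaction, the estimate is 26.6 kcal/mol. Computed for this reaction itself, the barrier is 26.5 kcal/mol. Among the card's barriers this one lies inside the span that holds eight of ten. The estimate missed by 0.1 kcal/mol, too high; that is smaller than the card's mean error of 1.1 kcal/mol. At the saddle point, for C9-N2 eight of ten of the card's reactions have 2.19 Å to 2.26 Å, the card estimates 2.20 Å, and the calculation gives 2.18 Å; for C9-C3 eight of ten of the card's reactions have 1.60 Å to 1.64 Å, the card estimates 1.60 Å, and the calculation gives 1.61 Å; for N2-N7 eight of ten of the card's reactions have 1.75 Å to 1.81 Å, the card estimates 1.79 Å, and the calculation gives 1.81 Å. The saddle point is early, judged by how far the bond changes have come.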